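`CO[C:1](C)=[C:6]=O.C1C[CH:9]=[CH:5]O1`

The bonds that have to be made, C1-C5 and C6-C9, and those that have to change, C1-C6 and C9-C5, are read off the reaction as drawn: `CO[C:1](C)=[C:6]=O.C1C[CH:9]=[CH:5]O1>>CO[C@@:1]1(C)[C:6](=O)[C@@H:9]2CCO[C@H:5]12`. The step drawn here, read from left to right, is a [2+2] cycloaddition of a ketene with an alkene to a cyclobutanone. The ketene partner is `CO[C:1](C)=[C:6]=O`. Its C1 carries a methoxy group and a methyl group and is doubly bonded to C6, and C6 is doubly bonded to an oxygen atom and carries nothing else. Neither reacting carbon of this molecule bears a hydrogen. The alkene partner is `C1C[CH:9]=[CH:5]O1`, a five-membered ring of four carbons and one oxygen. Its double bond lies between C9 and C5, each of which carries one hydrogen. C5 is bonded directly to the ring oxygen. C9 is bonded to a methylene group, and a second methylene group links that one to the ring oxygen. In the drawn step the alkene carbon bonded to oxygen, C5, meets C1, the ketene carbon with the methoxy and methyl groups, and C1-C5 forms. The alkene carbon bonded to the methylene group, C9, meets the carbonyl carbon C6, and C6-C9 forms. C1-C6 drops to a single bond, and so does C9-C5. The product, `CO[C@@:1]1(C)[C:6](=O)[C@@H:9]2CCO[C@H:5]12`, holds a new four-membered ring of C1, C6, C9 and C5, which shares C9-C5 with the five-membered ring. C1 is now a quaternary carbon that bears the methoxy and methyl groups, C6 is a ring ketone carbon, and C1, C5 and C9 are stereocentres with their configurations drawn. The geometries come from B3LYP-D3(BJ)/def2-SVP; the barriers, electronic energies in the gas phase, count from the complex of the two partners. A complex of the two molecules lies 6.4 kcal/mol below them at B3LYP-D3(BJ)/def2-SVP, and the saddle point 2.9 kcal/mol below them: counted from the separated molecules the barrier would be negative, so the barriers here count from the complex. Keep basis-set superposition in mind: with a double-zeta basis, partners that sit close use each other's basis functions, so the complex and the saddle point both come out a few kcal/mol too low relative to the separated molecules. The barrier of this step: 3.5 kcal/mol at B3LYP-D3(BJ)/def2-SVP; 6.4 kcal/mol at ωB97M-V/def2-TZVP; the move, +2.9 kcal/mol. That move has a median of +3.8 kcal/mol in its class (94 steps computed alike) and runs from +2.8 kcal/mol to +5.1 kcal/mol in eight of ten: this step lies inside that span. For a next step of this class computed alike: add the class's median to the barrier at B3LYP-D3(BJ)/def2-SVP and allow for 1.3 kcal/mol: in eight of ten or more of these steps the sum lay that near the barrier at ωB97M-V/def2-TZVP. On this step itself 3.5 kcal/mol with the median added gives 7.3 kcal/mol, 0.9 kcal/mol from the 6.4 kcal/mol at ωB97M-V/def2-TZVP: within that allowance; taken as it is, the barrier at B3LYP-D3(BJ)/def2-SVP misses that at ωB97M-V/def2-TZVP by 2.9 kcal/mol; this step is one of the 94 steps counted.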